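Two cyano groups and a dimethylamide group sit on carbons next to the bridgeheads in the reaction as drawn, `CN(C)C(=O)[C:4]1=[CH:8][C@H:2]2[CH2:10][CH2:9][C@@H:1]1[C:6](C#N)=[C:7]2C#N>>CN(C)C(=O)[c:4]1[cH:8][cH:2][c:7](C#N)[c:6](C#N)[cH:1]1.[CH2:10]=[CH2:9]`. The step drawn here, read from left to right, is a retro-Diels-Alder loss of an alkene from a bicyclooctadiene to an arene. The reactant has two bridgehead carbons, C1 and C2, each bearing one hydrogen, and three bridges between them. One bridge is the saturated pair of methylene carbons C9 and C10, with C9 bonded to C1 and C10 bonded to C2; neither carbon bears a substituent. Another runs from C1 through C6 and C7 to C2, with a double bond between C6 and C7 and one cyano group on each of these two carbons. The remaining bridge runs from C2 through C8 and C4 to C1, with a double bond between C8 and C4. C4 carries the dimethylamide group through its carbonyl carbon, and C8 bears one hydrogen. The amide-bearing carbon is a direct neighbour of C1, and the hydrogen-bearing C8 is a direct neighbour of C2. Each bridgehead also has one cyano-bearing neighbour, C6 on C1 and C7 on C2. In the step, C1-C9 and C2-C10 break, which removes the saturated bridge from the skeleton. C9-C10 rises to a double bond, and that pair of carbons leaves as ethene. The four bonds C2-C8, C2-C7, C4-C1 and C1-C6, single as drawn in the reactant, and the two bonds C8-C4 and C6-C7, double as drawn, all become bonds of one new six-membered arene ring. On that ring C4 bears the dimethylamide group, C6 and C7 a cyano group each, and C1, C2 and C8 one hydrogen each. Counted from the reactant at its lowest located minimum: electronic energies, gas phase, geometries from B3LYP-D3(BJ)/def2-SVP throughout. 31.1 kcal/mol at B3LYP/def2-SVP, 29.7 kcal/mol at B3LYP-D3(BJ)/def2-SVP: this step's barrier moves by -1.4 kcal/mol between the two. Over 78 steps of the class, computed alike, that change has a median of -1.0 kcal/mol; its middle eight tenths run from -1.5 kcal/mol to -0.8 kcal/mol: this step lies inside that span. What to allow for on a next step of this class computed alike: 0.5 kcal/mol around the barrier at B3LYP/def2-SVP with the class's median added, as in eight of ten or more of these steps. For this step the sum is 30.1 kcal/mol and the barrier at B3LYP-D3(BJ)/def2-SVP 29.7 kcal/mol: 0.4 kcal/mol apart, within the allowance.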